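Two bonds have to be made in `Clc1ccc([CH:8]=[N+:6]=[N-:9])cc1.c1cc([C:2]#[CH:3])ccn1>>Clc1ccc([C@@H:8]2[N:6]=[N:9][CH:3]=[C:2]2c2ccncc2)cc1`: C8-C2 and N9-C3. No bond is lost outright, yet C8-N6 drops to a single bond and the triple bond C2-C3 becomes a double bond. C8 keeps its chlorophenyl group and its hydrogen, C2 keeps the pyridine ring, and C3 keeps its hydrogen. The product carries a five-membered ring, closed through C8, N6, N9, C3 and C2. The step drawn here, read from left to right, is a 1,3-dipolar cycloaddition of a diazo compound to an alkyne. One saddle point connects the two ends of this step. How high is it? What happens to that figure when the kind of energy changes, and from which starting point is the climb counted?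

What follows is electronic energy at ωB97M-V/def2-TZVP on geometries from B3LYP-D3(BJ)/def2-SVP in the gas phase, with each barrier counted from the separated molecules, wherever nothing else is named. The calculation assigns the saddle point a barrier of 13.8 kcal/mol at ωB97M-V/def2-TZVP//B3LYP-D3(BJ)/def2-SVP in the gas phase, in electronic energy, above the separated molecules. The first correction to this bare electronic figure is the zero-point energy, and the step then shows a barrier of 14.6 kcal/mol at ωB97M-V/def2-TZVP//B3LYP-D3(BJ)/def2-SVP in the gas phase, in electronic energy with zero-point energy, above the separated molecules. Thermal terms come next, and enthalpy places the step at a barrier of 14.3 kcal/mol at ωB97M-V/def2-TZVP//B3LYP-D3(BJ)/def2-SVP in the gas phase, in enthalpy, above the separated molecules. The harmonic free energy brings a barrier of 26.6 kcal/mol at ωB97M-V/def2-TZVP//B3LYP-D3(BJ)/def2-SVP in the gas phase, in free energy (harmonic, 1 atm), above the separated molecules. Seen as a shift, going from electronic energy to free energy (harmonic, 1 atm) at B3LYP-D3(BJ)/def2-SVP in the gas phase raises the barrier, counted from the separated molecules, by 12.8 kcal/mol. The treatment of the low modes leads to a barrier of 28.2 kcal/mol at ωB97M-V/def2-TZVP//B3LYP-D3(BJ)/def2-SVP in the gas phase, in free energy (low modes after Grimme, 1 atm), above the separated molecules.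

One choice remains within the free energy. A standard state is the reference concentration assigned to every dissolved species, and its free energy refers to that concentration. The harmonic treatment on this footing has a barrier of 24.7 kcal/mol at ωB97M-V/def2-TZVP//B3LYP-D3(BJ)/def2-SVP in the gas phase, in free energy (harmonic, 1 M), above the separated molecules. With both choices made, the step stands at a barrier of 26.3 kcal/mol at ωB97M-V/def2-TZVP//B3LYP-D3(BJ)/def2-SVP in the gas phase, in free energy (low modes after Grimme, 1 M), above the separated molecules.

All of these figures begin from molecules held apart. The two partners can also be taken as the complex they form, which is a minimum of its own at the reactant end of the path. From there the saddle point has a barrier of 21.6 kcal/mol at ωB97M-V/def2-TZVP//B3LYP-D3(BJ)/def2-SVP in the gas phase, in electronic energy, above the complex of the two partners. The free-energy counterpart from the same complex is a barrier of 22.6 kcal/mol at ωB97M-V/def2-TZVP//B3LYP-D3(BJ)/def2-SVP in the gas phase, in free energy (low modes after Grimme, 1 M), above the complex of the two partners. How far apart do the two starting points lie? Counted from the complex of the two partners the barrier in electronic energy at B3LYP-D3(BJ)/def2-SVP in the gas phase is 10.0 kcal/mol higher than counted from the separated molecules. The depth of the complex is no sharp number here: in a double-zeta basis close partners borrow each other's basis functions, and that lowers both the complex and the transition state by a few kcal/mol against the separated molecules.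

Where does the step lead? The path ends with a -45.5 kcal/mol reaction energy at ωB97M-V/def2-TZVP//B3LYP-D3(BJ)/def2-SVP in the gas phase, in electronic energy, between the minima at the two ends of the path. The geometry level gives a -40.0 kcal/mol reaction energy at B3LYP-D3(BJ)/def2-SVP in the gas phase, in electronic energy, between the minima at the two ends of the path.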